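I start where the forecaster started, with the drawing: `CC(C)[S@:5](=[O:9])[S:7][CH2:8]c1ccccc1F>>CC(C)[S:5][OH:9].Fc1ccccc1[CH:8]=[S:7]`. The forecaster thought at once of one cyclic move. As drawn, from left to right, this step is a syn elimination of a thiosulfinate over five centres, giving a thiocarbonyl compound and a sulfenic acid.

I read the structures next. S5 carries the isopropyl group, O9 and S7. S7 is joined to C8. C8 carries H8 and the fluorophenyl ring. H8-C8 breaks. S7-S5 breaks. H8-O9 forms. C8-S7 rises to a double bond, and S5-O9 drops to a single bond. The atoms H8, C8, S7, S5 and O9 make up the ring of five atoms at the transition state.

Now I follow the forecaster. The forecaster pictured O9 reaching back over the sulfur-sulfur bond to pluck H8 from C8. The forecaster reasoned that the sulfur-sulfur bond would break in the same motion. The forecaster argued that a weak sulfur-sulfur bond would make the cleavage cheap beside a carbon-sulfur bond. It thought the thiocarbonyl product would be costly. The forecaster concluded that the barrier would feel both effects and would land at one definite figure. The hydrogen should stand between C8 and O9 at the saddle point. It guessed a distance for each of those two bonds. The transition state should sit roughly midway. The forecaster concluded that the transition state would be central.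

Now the calculation. I fix my route: lengths, then bond orders, then charges, then progress, then energy.

I take the carbon side of the hydrogen. The calculation starts from H8-C8 measuring 1.10 Å at the reactant end of the path. The saddle point has H8-C8 measuring 1.37 Å at the transition state. The forecast of 1.38 Å for H8-C8 came out 0.01 Å too long, which counts as a hit.

Next, the oxygen side. The path ends with H8-O9 measuring 0.98 Å at the product end of the path. Going back to the saddle point, I read H8-O9 measuring 1.23 Å at the transition state. On this distance, the forecast of 1.22 Å for H8-O9 came out 0.01 Å too short, which counts as a hit.

Now the sulfur-sulfur bond. In the optimised structures I see S7-S5 measuring 2.25 Å at the reactant end of the path and S7-S5 measuring 2.55 Å at the transition state.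

The lengths are settled. I want the electrons now. By bond order is meant the Wiberg bond order in the IAO basis, by charge the IAO charge, at B3LYP-D3(BJ)/def2-SVP. I begin with the hydrogen again. The computed saddle point has an H8-O9 bond order of 0.45 at the transition state and an H8-C8 bond order of 0.43. I put the sulfur-sulfur bond beside them. The bond order of H8-C8 at the transition state, 0.43, and that of S7-S5, 0.45, are about the same. Around the ring I also find a C8-S7 bond order of 1.30 at the transition state and an S5-O9 bond order of 1.11.

On to the charges. I keep each atom beside its own starting value. For H8 I write down 0.17 e on H8 at the reactant end of the path and 0.25 e on H8 at the transition state. For O9 I write down -0.80 e on O9 at the reactant end of the path and -0.65 e on O9 at the transition state. For S5 I write down 0.92 e on S5 at the reactant end of the path and 0.68 e on S5 at the transition state.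

How far has each bond come? On the oxygen side, H8-O9 has covered 53% of the way to its product bond order. On the carbon side, H8-C8 has covered 55% of the way to its product bond order. At the transition state, H8-C8 and H8-O9 are about equally far along, and along the path H8-C8 and H8-O9 change together. The sulfur-sulfur bond gets its own line: S7-S5 has covered 46% of the way to its product bond order at the transition state. Now the overall view: on average the three forming and breaking bonds stand at 51% of their change in bond order. As for the shape, the path runs in one stage, with a synchronicity of 0.95 at the transition state.

So where does the saddle point stand? The blind forecast that the transition state would be central holds: the saddle point is central.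

Energy is the remaining question. Energies are given in electronic energy at ωB97M-V/def2-TZVP//B3LYP-D3(BJ)/def2-SVP in the gas phase and a barrier is counted from the minimum at the reactant end of the path, unless something else is named. The step costs a 15.4 kcal/mol reaction energy in electronic energy between the minima at the two ends of the path at ωB97M-V/def2-TZVP//B3LYP-D3(BJ)/def2-SVP in the gas phase. The climb to the saddle point comes out as a 24.8 kcal/mol barrier in electronic energy above the minimum at the reactant end of the path at ωB97M-V/def2-TZVP//B3LYP-D3(BJ)/def2-SVP in the gas phase. The blind forecast of 31.0 kcal/mol for the barrier in electronic energy above the minimum at the reactant end of the path at ωB97M-V/def2-TZVP//B3LYP-D3(BJ)/def2-SVP in the gas phase came out 6.2 kcal/mol too high.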